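In `C[C:2]1=[C:7](c2ccncc2)[N:6](C)[C:3](=[O:5])[C:9]1=O>>C[C:2](/[C:7](c1ccncc1)=[N:6]/C)=[C:9]=O.[C-:3]#[O+:5]` the bonds that have to break are N6-C3 and C3-C9, and the product side shows no new bond between atoms that are unbonded in the reactant. As drawn, from left to right, this step is a loss of carbon monoxide from a pyrrole-2,3-dione to an imidoylketene.

The reactant `C[C:2]1=[C:7](c2ccncc2)[N:6](C)[C:3](=[O:5])[C:9]1=O` is built on a five-membered ring of N6, C3, C9, C2 and C7. C3 and C9 are neighbouring carbonyl carbons of that ring: C3 carries O5 through a double bond and is bonded to N6, while C9 carries an unlabelled oxygen and is bonded to C2. The ring's carbon-carbon double bond joins C2 and C7. A methyl group stands on C2 and another on N6, and C7 bears a pyridine ring, attached through the carbon opposite the pyridine nitrogen. N6 is thus bonded to C3, C7 and its methyl group. Both breaking bonds end at C3, so C3 departs from the ring with O5 as its sole partner. This fragment is `[C-:3]#[O+:5]`, in which C3-O5 is drawn as a triple bond, with a formal negative charge on C3 and a formal positive charge on O5. The five-membered ring is opened, and what remains is the chain `C/[N:6]=[C:7](/[C:2](C)=[C:9]=O)c1ccncc1`. In it, N6-C7 rises to a double bond, C2-C7 drops to a single bond and C9-C2 rises to a double bond. C9 now bears double bonds to C2 and to its oxygen, the ketene unit, and N6 is an imine nitrogen bearing its methyl group.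

The geometries come from B3LYP-D3(BJ)/def2-SVP; the barriers, electronic energies in the gas phase, count from the reactant at its lowest located minimum. This step's barrier is 50.0 kcal/mol at B3LYP-D3(BJ)/def2-SVP and 44.7 kcal/mol at B3LYP-D3(BJ)/def2-TZVP: it moves by -5.3 kcal/mol. Among the 84 steps of its class computed alike the median move is -4.9 kcal/mol; between -5.8 kcal/mol and -4.6 kcal/mol lie eight of ten: this step lies inside that span. Add the class's median to a barrier at B3LYP-D3(BJ)/def2-SVP: in eight of ten or more of these steps the sum lay within 0.9 kcal/mol of the barrier at B3LYP-D3(BJ)/def2-TZVP; on a next step of the class allow for as much. Held against this step: the sum, 45.1 kcal/mol, lies 0.4 kcal/mol from the barrier at B3LYP-D3(BJ)/def2-TZVP, 44.7 kcal/mol: inside the allowance.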